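The reaction is drawn as `C[C:3](C)=[CH:8]O.N=[C:7]=[O:1]>>[H]/N=[C:7]1/[O:1][C:3](C)(C)[C@@H:8]1O`. This step is classed by the bonds that change in it: a carbon-carbon bond forms, a carbon-oxygen bond forms, a carbon-carbon double bond becomes a single bond and a carbon-oxygen double bond becomes a single bond; the other members are steps that start from two molecules, taken from a public data set and computed anew, that share this pattern. For the class it counts which bonds change and which of them share an atom, nothing else in the molecules; no member has more than 10 non-hydrogen atoms. Two bonds have to be made, C8-C7 and C3-O1, and two double bonds are each reduced by one bond: C3-C8 drops to a single bond, and C7-O1 drops to a single bond. The enol `C[C:3](C)=[CH:8]O` contributes C3 and C8, the two ends of its carbon-carbon double bond. C3 carries two methyl groups, and C8 carries a hydroxyl group and one hydrogen. Isocyanic acid, `N=[C:7]=[O:1]`, contributes C7 and O1. Its C7 stands between two double bonds, one to O1 and the other to a nitrogen that bears one hydrogen, and O1 is a terminal atom with no other substituent. C8-C7 joins the hydroxyl-bearing carbon of the enol to the central carbon of the acid, and C3-O1 joins the dimethyl-substituted carbon to the terminal oxygen. The product `[H]/N=[C:7]1/[O:1][C:3](C)(C)[C@@H:8]1O` contains a new four-membered ring of one oxygen and three carbons. In that ring C3 bears the two methyl groups, C8 is a stereocentre with its hydroxyl group and hydrogen, and C7 bears an exocyclic double bond to the nitrogen and its hydrogen. Electronic energies in the gas phase, barriers from the separated molecules; both levels on geometries from B3LYP-D3(BJ)/def2-SVP. At M06-2X/def2-TZVP this step's barrier is 48.8 kcal/mol, at ωB97M-V/def2-TZVP 46.2 kcal/mol: a move by -2.6 kcal/mol. Among the 193 steps of its class computed alike the median move is -1.5 kcal/mol; between -2.3 kcal/mol and -0.9 kcal/mol lie eight of ten: this step lies under the lower end of that span. For a next step of this class computed alike, add the class's median to its barrier at M06-2X/def2-TZVP and allow 0.8 kcal/mol either way for the barrier at ωB97M-V/def2-TZVP: the sum lay that near in eight of ten or more of the steps counted. This step's own barriers, 48.8 kcal/mol at M06-2X/def2-TZVP and 46.2 kcal/mol at ωB97M-V/def2-TZVP, differ by 2.6 kcal/mol; the sum with the median, 47.3 kcal/mol, is 1.1 kcal/mol off, outside the allowance. This step is one of the 193 steps counted.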